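Notes to self on the ketone `C[C@H:9]1[C:3](=[O:6])[CH2:4][CH:8]=[C:2]1C(F)(F)F`, for when I come back to this.

C9-C3 and C4-C3 have to break, and these are the only two bonds that do. No new pair of atoms gets bonded. C3 leaves the five-membered ring with O6 still attached, and C3-O6 ends up as the triple bond of carbon monoxide, `[C-]#[O+]`. C9-C2 rises to a double bond, C8-C4 rises to a double bond, and C2-C8 drops to a single bond. The four remaining ring carbons, C9, C2, C8 and C4, open into the chain of `[CH2:4]=[CH:8]/[C:2](=[CH:9]\C)C(F)(F)F`, with the trifluoromethyl group on C2 and the methyl group on C9.

The step drawn here, read from left to right, is a cheletropic loss of carbon monoxide from a cyclic ketone to a diene.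

The saddle point and the minima on both sides were optimised at B3LYP-D3(BJ)/def2-SVP in the gas phase. Every other level here is a single point on those geometries. So what do I want from this step? How high is the saddle point at the geometry's own level, what does the barrier come to at the other two levels, and how far does each of those stand from the geometry's own level? And what is the energy of the separated products at each of the three?

Energies are given in electronic energy at B3LYP-D3(BJ)/def2-SVP in the gas phase, unless something else is named, and a barrier is counted from the reactant at its lowest located minimum. For the step as drawn, the calculation finds a barrier in electronic energy above the reactant at its lowest located minimum at B3LYP-D3(BJ)/def2-SVP in the gas phase that comes to 56.2 kcal/mol. With the next basis set in line, the step has a barrier in electronic energy above the reactant at its lowest located minimum at B3LYP-D3(BJ)/6-31G(d)//B3LYP-D3(BJ)/def2-SVP in the gas phase that comes to 54.4 kcal/mol. The remaining basis set brings a barrier in electronic energy above the reactant at its lowest located minimum at B3LYP-D3(BJ)/def2-TZVP//B3LYP-D3(BJ)/def2-SVP in the gas phase that comes to 51.9 kcal/mol.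

Now the other side of the step, the diene and carbon monoxide as separate molecules. The calculation has a reaction energy of 30.0 kcal/mol in electronic energy between the separate, relaxed molecules of the two sides at B3LYP-D3(BJ)/def2-SVP in the gas phase. The next basis set in line brings a reaction energy of 29.7 kcal/mol in electronic energy between the separate, relaxed molecules of the two sides at B3LYP-D3(BJ)/6-31G(d)//B3LYP-D3(BJ)/def2-SVP in the gas phase. For the remaining basis set, the step shows a reaction energy of 23.3 kcal/mol in electronic energy between the separate, relaxed molecules of the two sides at B3LYP-D3(BJ)/def2-TZVP//B3LYP-D3(BJ)/def2-SVP in the gas phase.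

Now the gap in each barrier, in the same order, for quick look-up. Set against B3LYP-D3(BJ)/def2-SVP, B3LYP-D3(BJ)/6-31G(d)//B3LYP-D3(BJ)/def2-SVP lowers the barrier, counted from the reactant at its lowest located minimum, by 1.8 kcal/mol, both in electronic energy in the gas phase. Then, for the remaining basis set, set against B3LYP-D3(BJ)/def2-SVP, B3LYP-D3(BJ)/def2-TZVP//B3LYP-D3(BJ)/def2-SVP lowers the barrier, counted from the reactant at its lowest located minimum, by 4.3 kcal/mol, both in electronic energy in the gas phase.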